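The reacting carbons of `CC(C)(c1cccc(C(F)(F)F)c1)[C:1]#[CH:8]` are the two ends of a terminal triple bond, C1 and C8. C8 bears one hydrogen. C1 is bonded to a quaternary carbon that carries two methyl groups and a benzene ring, and that ring has a trifluoromethyl group meta to the quaternary carbon. The partner `Cl[B:3](Cl)[Cl:6]` is boron trichloride: B3 bears three chlorine atoms, and Cl6 is the one that migrates. The whole change is drawn as `CC(C)(c1cccc(C(F)(F)F)c1)[C:1]#[CH:8].Cl[B:3](Cl)[Cl:6]>>CC(C)(c1cccc(C(F)(F)F)c1)/[C:1](=[CH:8]/[Cl:6])[B:3](Cl)Cl`. As drawn, from left to right, this step is a haloboration of an alkyne, boron and the halogen adding to one side over four centres. Two bonds form and one breaks. C1-B3 forms between the internal alkyne carbon and boron, C8-Cl6 forms at the terminal carbon, and B3-Cl6 breaks, so the chlorine passes from boron to carbon. The C1-C8 triple bond drops to a double bond. The product `CC(C)(/[C:1](=[CH:8]/[Cl:6])[B:3](Cl)Cl)c1cccc(C(F)(F)F)c1` is an alkenyl dichloroborane: C1 now bears the dichloroboryl group beside the quaternary carbon, C8 bears Cl6 and its hydrogen, and B3 bears two chlorine atoms and C1. Across the new double bond, B3 and Cl6 stand cis as drawn. The geometries come from B3LYP-D3(BJ)/def2-SVP; the barriers, electronic energies in the gas phase, count from the separated molecules. Between B3LYP-D3(BJ)/def2-SVP and ωB97M-V/def2-TZVP this step's barrier moves by +4.9 kcal/mol: from 13.9 kcal/mol to 18.8 kcal/mol. The median move among 87 steps of its class computed alike is +4.5 kcal/mol; between +3.1 kcal/mol and +5.2 kcal/mol fall eight of ten moves: this step lies inside that span. On a next step computed alike the B3LYP-D3(BJ)/def2-SVP barrier and the class's median together estimate the barrier that ωB97M-V/def2-TZVP would give, allowance 1.4 kcal/mol: the sum lay that near in eight of ten or more of the steps counted. The bare distance between this step's two barriers is 4.9 kcal/mol; the sum comes to 18.4 kcal/mol with the median, 0.4 kcal/mol away: within the allowance. This step is itself among the 87 steps counted.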